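Which of the numbers quoted for this step is really its barrier?

Let us begin with the drawing, and take it slowly: `C1CC([C:9]2=[CH:2][C:4](=[O:3])[C:8](=[O:7])[O:5]2)C1>>C1CC([C:9]([CH:2]=[C:4]=[O:3])=[O:5])C1.[C-:8]#[O+:7]`. The reactant is a five-membered ring. C8 carries the carbonyl oxygen O7 and sits between the ring oxygen O5 and C4. C4 carries the carbonyl oxygen O3, C2 carries one hydrogen, and C9 carries the cyclobutyl group. O5-C8 and C8-C4 break, so C8 leaves with O7 as carbon monoxide. O5-C9 and C4-C2 each rise to a double bond, C8-O7 rises to a triple bond, and C2-C9 drops to a single bond. The step drawn here, read from left to right, is a loss of carbon monoxide from a furan-2,3-dione to an alpha-oxoketene.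

Before any number, think about what these structures suggest. One would expect the two carbonyl groups side by side on C4 and C8 to be an unfavourable arrangement. The forecaster reasoned that the very strong triple bond of carbon monoxide would pay back much of the energy of the broken bonds. It reasoned that the conjugation of the forming product should ease the transition state. The forecaster argued that the step would lose two sigma bonds and gain only pi bonds, so the electronic energy should rise from reactant to product.

Now we need a convention: barriers are counted from the reactant at its lowest located minimum; unless something else is named they are given in electronic energy, in the gas phase, at ωB97M-V/def2-TZVP//B3LYP-D3(BJ)/def2-SVP. On that footing, the step has a barrier of 30.1 kcal/mol in electronic energy above the reactant at its lowest located minimum at ωB97M-V/def2-TZVP//B3LYP-D3(BJ)/def2-SVP in the gas phase. The blind forecast of 32.0 kcal/mol for the barrier in electronic energy above the reactant at its lowest located minimum at ωB97M-V/def2-TZVP//B3LYP-D3(BJ)/def2-SVP in the gas phase was 1.9 kcal/mol too high, which counts as a hit.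

Now walk through the kinds of energy for this same saddle point. The next rung carries a barrier of 27.2 kcal/mol in electronic energy with zero-point energy above the reactant at its lowest located minimum at ωB97M-V/def2-TZVP//B3LYP-D3(BJ)/def2-SVP in the gas phase. Enthalpy comes next, with a barrier of 28.0 kcal/mol in enthalpy above the reactant at its lowest located minimum at ωB97M-V/def2-TZVP//B3LYP-D3(BJ)/def2-SVP in the gas phase. Free energy then gives a barrier of 25.4 kcal/mol in free energy (harmonic, 1 atm) above the reactant at its lowest located minimum at ωB97M-V/def2-TZVP//B3LYP-D3(BJ)/def2-SVP in the gas phase. The treatment of the low modes yields a barrier of 26.1 kcal/mol in free energy (low modes after Grimme, 1 atm) above the reactant at its lowest located minimum at ωB97M-V/def2-TZVP//B3LYP-D3(BJ)/def2-SVP in the gas phase.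

One more choice remains for free energies. For a dissolved species, the standard state is the reference concentration at which its free energy is quoted. Referred to that concentration, the harmonic count stands at a barrier of 25.4 kcal/mol in free energy (harmonic, 1 M) above the reactant at its lowest located minimum at ωB97M-V/def2-TZVP//B3LYP-D3(BJ)/def2-SVP in the gas phase. The low-mode count stands at a barrier of 26.1 kcal/mol in free energy (low modes after Grimme, 1 M) above the reactant at its lowest located minimum at ωB97M-V/def2-TZVP//B3LYP-D3(BJ)/def2-SVP in the gas phase.

The zero of the count is a choice too. The minimum at the end of the path is a starting point of its own, and from there the step has a barrier of 29.1 kcal/mol in electronic energy above the minimum at the reactant end of the path at ωB97M-V/def2-TZVP//B3LYP-D3(BJ)/def2-SVP in the gas phase.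

Last, let us see where the step leads. The path ends with a reaction energy in electronic energy between the minima at the two ends of the path at ωB97M-V/def2-TZVP//B3LYP-D3(BJ)/def2-SVP in the gas phase that comes to 12.8 kcal/mol. Another level has a reaction energy in electronic energy between the minima at the two ends of the path at B3LYP-D3(BJ)/def2-SVP in the gas phase that comes to 18.7 kcal/mol. The products have a reaction energy in electronic energy between the separate, relaxed molecules of the two sides at ωB97M-V/def2-TZVP//B3LYP-D3(BJ)/def2-SVP in the gas phase that comes to 14.7 kcal/mol. The blind forecast of 8.0 kcal/mol for the reaction energy in electronic energy between the separate, relaxed molecules of the two sides at ωB97M-V/def2-TZVP//B3LYP-D3(BJ)/def2-SVP in the gas phase was 6.7 kcal/mol too low.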